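Start with what the drawing gives, since that is all anyone has before a calculation. The reaction is `[CH2:8]=[N+:7]=[N-:2].C[C:3]#[C:4]c1ccccn1>>C[C:3]1=[C:4](c2ccccn2)[CH2:8][N:7]=[N:2]1`. In the diazo compound `[CH2:8]=[N+:7]=[N-:2]`, the carbon C8 is a plain methylene end with two hydrogens and no other group. C8 is joined to the central nitrogen N7, which carries the formal plus charge, and N7 is joined to the end nitrogen N2, which carries the formal minus charge and has no substituent at all. The alkyne `C[C:3]#[C:4]c1ccccn1` has two different ends. C3 carries a methyl group. C4 carries a pyridine ring, attached through the ring carbon next to the ring nitrogen. Neither alkyne carbon holds a hydrogen.

The product `C[C:3]1=[C:4](c2ccccn2)[CH2:8][N:7]=[N:2]1` holds a five-membered ring with three carbons and two nitrogens. Going round it, the atoms run C3, C4, C8, N7, N2. The methyl group stays on C3, which now sits next to N2, and the pyridine ring stays on C4, which now sits next to C8. Two bonds form, C8-C4 and N2-C3. C8-N7 drops to a single bond, and C4-C3 is drawn as a double bond in the product.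

The step drawn here, read from left to right, is a 1,3-dipolar cycloaddition of a diazo compound to an alkyne.

The drawing leaves some plain questions open. Where on the path does the top of the climb lie, how high is it, and how far have the new bonds come there? For the numbers that follow, energies are given in electronic energy at B3LYP-D3(BJ)/def2-SVP in the gas phase and a barrier is counted from the complex of the two partners, unless something else is named. Charges are IAO charges and bond orders are Wiberg bond orders in the IAO basis.

Look at the two pairs of atoms that must join, C8 with C4 and N2 with C3. In the calculation, the point at 2% of the stretch of the path in which the bonds change has an electronic energy at B3LYP-D3(BJ)/def2-SVP in the gas phase of 13.3 kcal/mol above the complex of the two partners, with 2.62 Å for C8-C4 (bond order 0.06), 2.70 Å for N2-C3 (0.05).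

Where does the transition state lie? The transition state lies at 30% of the stretch of the path in which the bonds change.

How high is that point? The climb to it amounts to a barrier of 19.1 kcal/mol at B3LYP-D3(BJ)/def2-SVP in the gas phase, in electronic energy, above the complex of the two partners. A second level of theory gives a barrier of 19.7 kcal/mol at ωB97M-V/def2-TZVP//B3LYP-D3(BJ)/def2-SVP in the gas phase, in electronic energy, above the complex of the two partners.

How far have the two new bonds come at that point? Early or late is judged here by the bond orders: on average the two forming bonds have come 24% of their way at the transition state (early under 40%, late over 60%), which makes it early; the place on the way, in per cent of the stretch, is a second measure.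

The path has a single stage.

Now back to C8-C4 and N2-C3, on the other side of the transition state. There, the point at 51% of the stretch of the path in which the bonds change has an electronic energy at B3LYP-D3(BJ)/def2-SVP in the gas phase of 11.2 kcal/mol above the complex of the two partners, with 1.94 Å for C8-C4 (bond order 0.63), 2.20 Å for N2-C3 (0.48).

At 51% of that stretch the path is not yet at its end: the energy there lies 59.8 kcal/mol above the minimum at the product end of the path. The step as a whole comes with a reaction energy of -48.6 kcal/mol at B3LYP-D3(BJ)/def2-SVP in the gas phase, in electronic energy, between the minima at the two ends of the path.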